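Question: how high is the barrier for the loss of methane from `CC(C)N1CC1`, and what does the transition state look like?

The forecaster thought, on seeing the structures, that nothing in the reactant should make this step easy. The reaction is `C[CH:7]([N:8]1C[CH2:9]1)[CH3:5]>>C[CH-:7][N+:8]1=[CH:9]C1.[CH4:5]`. In it C7-C5 breaks, C9-H9 breaks and C5-H9 forms, so that the methyl group leaves C7 as methane with a hydrogen taken from the ring carbon C9. The reacting atoms C7, N8, C9, H9 and C5 make up a ring of five atoms at the transition state. The other product, `C[CH-:7][N+:8]1=[CH:9]C1`, is drawn with a negative charge on C7 and a positive charge on N8, and with a double bond inside the three-membered ring.

The forecaster reasoned that the carbon-carbon bond to be broken would be an ordinary saturated one and that the ring carbon-hydrogen bond would be strong. It reasoned that the charged product should be poor, with a negative charge on an alkyl carbon and with no solvent to ease the separation of charge. The forecaster concluded that the transition state would already have to look like this product, and it expected a very high barrier for that reason. The forecaster argued that a step so costly in energy should have a late transition state. It expected the carbon-carbon bond to be stretched a long way there, and it expected the new bond to hydrogen to be largely made.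

Now the geometry. The path starts with C7-C5 at 1.54 Å at the reactant end of the path and C9-H9 at 1.10 Å. At the saddle point the calculation gives lengths of 1.44 Å for C5-H9 and 2.60 Å for C7-C5 and 1.37 Å for C9-H9 at the transition state. For the electronic side of the matter, the bond orders are of Wiberg's kind, in the IAO basis and the charges are IAO charges, at B3LYP-D3(BJ)/def2-SVP. By these measures C7-C5 has made 71% of its change in bond order at the transition state, while C5-H9 has made 49% of its change in bond order and C9-H9 has made 48% of its change in bond order. Over the whole set, the three forming and breaking bonds have made 56% of their change in bond order on average. As for the hydrogen transfer, along the path C5-H9 and C9-H9 change together, and the path has a single stage.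

Next the energies, for which a convention is needed: barriers are counted from the minimum at the reactant end of the path; unless something else is named they are given in electronic energy, in the gas phase, at ωB97M-V/def2-TZVP//B3LYP-D3(BJ)/def2-SVP. The calculation gives a barrier of 91.9 kcal/mol in electronic energy above the minimum at the reactant end of the path at ωB97M-V/def2-TZVP//B3LYP-D3(BJ)/def2-SVP in the gas phase. For the step as a whole it gives a reaction energy of 60.4 kcal/mol in electronic energy between the minima at the two ends of the path at ωB97M-V/def2-TZVP//B3LYP-D3(BJ)/def2-SVP in the gas phase.

The guesses can now be taken one by one. On the height of the climb, the blind forecast of 110.0 kcal/mol for the barrier in electronic energy above the minimum at the reactant end of the path at ωB97M-V/def2-TZVP//B3LYP-D3(BJ)/def2-SVP in the gas phase came out 18.1 kcal/mol too high. On the new bond to hydrogen, the blind forecast of 1.32 Å for C5-H9 at the transition state came out 0.12 Å too short, which counts as a hit. On the departing methyl group, the forecast of 2.30 Å for C7-C5 came out 0.30 Å too short. On the place of the saddle point along the path, the blind forecast that the transition state would be late does not hold: the transition state is central.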